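What sits at the reacting atoms of the drawn reaction, `C[C:8](/[CH:7]=[C:9](/c1ccc(Br)cc1)[CH:1]=[CH2:2])=[C:5]=O>>C[C:8]1=[CH:7][C:9](c2ccc(Br)cc2)=[CH:1][CH2:2][C:5]1=O`?

The step drawn here, read from left to right, is a six-electron ring closure of a dienylketene to a cyclohexa-2,4-dienone.

What does each end of the open chain carry? C5 is the ketene carbon: it holds a double bond to oxygen and a double bond to C8, and it bears no hydrogen. C2 is a methylene end, doubly bonded to C1, which carries one hydrogen.

Which groups stand next to those two ends? C8, the neighbour of C5, bears a methyl group and is joined by a single bond to C7. C7 carries one hydrogen and a double bond to C9. C9, singly bonded to C1, bears the para-bromophenyl group.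

What joins the two ends? C5-C2 forms, and this new bond closes a ring of six carbon atoms.

Which bonds of the chain change their drawn order? C5-C8, C7-C9 and C1-C2 each drop to a single bond. C8-C7 and C9-C1 each rise to a double bond.

What do the two joined atoms look like in the product? C5 is a carbonyl carbon with single bonds to C2 and C8. C2 is a methylene group between C5 and C1. The two ring double bonds are linked through C7-C9, and C8-C7 is directly attached to the carbonyl at C5.

As its zero a barrier has the minimum at the reactant end of the path; the barriers told here are electronic energies, all at B3LYP-D3(BJ)/def2-SVP; a solvent model enters by single points alone, on the geometries optimised in the gas phase.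

In the gas phase this step's barrier is 6.4 kcal/mol; in a conductor-like polarizable continuum model of toluene it is 6.1 kcal/mol: the change of medium shifts the barrier by -0.3 kcal/mol.

Taking the 67 counted steps of the class together, eight of ten shifts lie from -0.3 kcal/mol to -0.1 kcal/mol, around a median of -0.2 kcal/mol; this step, itself counted, lies at the lower edge of that span.

Should a further step of the class come up, its barrier in the gas phase less 0.2 kcal/mol stands for the one in the conductor-like model of toluene, the margin being 0.1 kcal/mol (so far does the span reach from its median); no error of a continuum model is in that margin, only the spread of the shift.

With this step's own numbers the rule reads 6.4 kcal/mol less 0.2 kcal/mol, or 6.2 kcal/mol; the barrier computed in the conductor-like model of toluene is 6.1 kcal/mol, and that leaves 0.1 kcal/mol, inside the margin; had nothing been taken off, 0.3 kcal/mol would lie between the two.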